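`Nc1c[cH:1][nH:7]n1`

Look at the bonds that have to change. C1-H1 breaks, and N7-H1 forms. That is the whole event as drawn: one hydrogen leaves a ring carbon and lands on the ring nitrogen next door. Here is the reaction with its labels, `Nc1c[cH:1][nH:7]n1>>NC1=N[NH2+:7][C-:1]=C1`.

What do you start from? The reactant `Nc1c[cH:1][nH:7]n1` is a five-membered ring with two adjacent nitrogen atoms and an amino group outside the ring. C1 carries H1, and its neighbour N7 already carries a hydrogen of its own. What do you end with? In the product `NC1=N[NH2+:7][C-:1]=C1` the nitrogen N7 holds two hydrogen atoms and a formal positive charge, while C1 has no hydrogen left and bears a formal negative charge. The charges sit on adjacent atoms.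

How does H1 travel? At the saddle point the reacting atoms C1, H1 and N7 form a ring of three atoms. The hydrogen bridges two atoms that are themselves bonded to each other.

Now you can ask the questions that the drawing leaves open. How high is the barrier for such a shift? How much does that number move when the same structures are evaluated at another level?

You need a convention for the energies: unless something else is named, an energy here is an electronic energy at B3LYP-D3(BJ)/def2-SVP in the gas phase, and a barrier is counted from the minimum at the reactant end of the path. The saddle point and both minima were optimised at B3LYP-D3(BJ)/def2-SVP, and every other level is a single point on those structures.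

The barriers come next, level by level: keeping the structures of the saddle point and of the minima on both sides as B3LYP-D3(BJ)/def2-SVP gave them, the barrier in electronic energy above the minimum at the reactant end of the path in the gas phase is 85.1 kcal/mol at B3LYP-D3(BJ)/def2-SVP, 85.4 kcal/mol at B3LYP/def2-SVP, 83.8 kcal/mol at M06-2X/def2-TZVP and 82.6 kcal/mol at ωB97M-V/def2-TZVP.

And where does the path end? For the geometry's own level the calculation gives a reaction energy in electronic energy between the minima at the two ends of the path at B3LYP-D3(BJ)/def2-SVP in the gas phase that comes to 66.5 kcal/mol. The second level yields a reaction energy in electronic energy between the minima at the two ends of the path at B3LYP/def2-SVP//B3LYP-D3(BJ)/def2-SVP in the gas phase that comes to 66.9 kcal/mol. The third level yields a reaction energy in electronic energy between the minima at the two ends of the path at M06-2X/def2-TZVP//B3LYP-D3(BJ)/def2-SVP in the gas phase that comes to 63.4 kcal/mol. The fourth yields a reaction energy in electronic energy between the minima at the two ends of the path at ωB97M-V/def2-TZVP//B3LYP-D3(BJ)/def2-SVP in the gas phase that comes to 61.5 kcal/mol.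

Now the shifts of the barrier, in the same order of levels. Set against B3LYP-D3(BJ)/def2-SVP, B3LYP/def2-SVP//B3LYP-D3(BJ)/def2-SVP moves the barrier, counted from the minimum at the reactant end of the path, by 0.3 kcal/mol, which counts as about the same, both in electronic energy in the gas phase. Set against B3LYP-D3(BJ)/def2-SVP, M06-2X/def2-TZVP//B3LYP-D3(BJ)/def2-SVP lowers the barrier, counted from the minimum at the reactant end of the path, by 1.4 kcal/mol, both in electronic energy in the gas phase. Set against B3LYP-D3(BJ)/def2-SVP, ωB97M-V/def2-TZVP//B3LYP-D3(BJ)/def2-SVP lowers the barrier, counted from the minimum at the reactant end of the path, by 2.5 kcal/mol, both in electronic energy in the gas phase.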